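For the step `CCC[C:4]1=[C:3](C(F)(F)F)[C@H:8]2CC[C@@H:9]1[C:6]2=[O:5]>>CCC[C:4]1=[CH:9]CC[CH:8]=[C:3]1C(F)(F)F.[C-:6]#[O+:5]`, how high is the barrier, and how far does that number differ from level to level? The carbonyl carbon C6 carries O5 and is bonded to two ring carbons, C8 and C9. C8 stands next to C3, which bears the trifluoromethyl group, and C9 stands next to C4, which bears the propyl chain. C3 and C4 share the one carbon-carbon double bond of the reactant, and two methylene groups complete the path from C8 to C9. The six-membered carbocycle of the reactant carries the carbonyl group as a one-atom bridge. Reading across the arrow, C8-C6 and C9-C6 break, and C6 leaves with O5 as carbon monoxide. In the remaining diene, C8-C3 rises to a double bond, C4-C9 rises to a double bond, and C3-C4 drops to a single bond; in the carbon monoxide, C6-O5 rises to a triple bond.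

The step drawn here, read from left to right, is a cheletropic loss of carbon monoxide from a cyclic ketone to a diene.

Two things remain open. What does the saddle point cost, and what number does each level put on it? The saddle point and the minima on both sides were optimised at B3LYP-D3(BJ)/def2-SVP in gas phase; each further level is a single point on those geometries. What follows is electronic energy at B3LYP-D3(BJ)/def2-SVP in the gas phase, with each barrier counted from the reactant at its lowest located minimum, wherever nothing else is named. Reaching the saddle point takes a barrier that comes to 35.7 kcal/mol in electronic energy above the reactant at its lowest located minimum at B3LYP-D3(BJ)/def2-SVP in the gas phase. The full step carries a 12.3 kcal/mol reaction energy in electronic energy between the separate, relaxed molecules of the two sides at B3LYP-D3(BJ)/def2-SVP in the gas phase.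

Now the geometries stay and the level is exchanged. What does the first single point say? It yields a barrier that comes to 33.9 kcal/mol in electronic energy above the reactant at its lowest located minimum at B3LYP/6-31G(d)//B3LYP-D3(BJ)/def2-SVP in the gas phase. For the full step it has a 7.8 kcal/mol reaction energy in electronic energy between the separate, relaxed molecules of the two sides at B3LYP/6-31G(d)//B3LYP-D3(BJ)/def2-SVP in the gas phase. Going from B3LYP-D3(BJ)/def2-SVP to B3LYP/6-31G(d)//B3LYP-D3(BJ)/def2-SVP, in electronic energy in the gas phase, lowers the barrier, counted from the reactant at its lowest located minimum, by 1.8 kcal/mol.

A further level uses the same basis set with another functional. What number does it put on the saddle point? Its single point yields a barrier that comes to 36.7 kcal/mol in electronic energy above the reactant at its lowest located minimum at M06-2X/6-31G(d)//B3LYP-D3(BJ)/def2-SVP in the gas phase. For the full step it has a 10.1 kcal/mol reaction energy in electronic energy between the separate, relaxed molecules of the two sides at M06-2X/6-31G(d)//B3LYP-D3(BJ)/def2-SVP in the gas phase. Going from B3LYP-D3(BJ)/def2-SVP to M06-2X/6-31G(d)//B3LYP-D3(BJ)/def2-SVP, in electronic energy in the gas phase, moves the barrier, counted from the reactant at its lowest located minimum, by 1.0 kcal/mol: the two values count as about the same.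

One level remains, on another basis set. Here the saddle point costs a barrier that comes to 35.8 kcal/mol in electronic energy above the reactant at its lowest located minimum at M06-2X/def2-TZVP//B3LYP-D3(BJ)/def2-SVP in the gas phase. The full step comes with a 6.2 kcal/mol reaction energy in electronic energy between the separate, relaxed molecules of the two sides at M06-2X/def2-TZVP//B3LYP-D3(BJ)/def2-SVP in the gas phase. Going from B3LYP-D3(BJ)/def2-SVP to M06-2X/def2-TZVP//B3LYP-D3(BJ)/def2-SVP, in electronic energy in the gas phase, moves the barrier, counted from the reactant at its lowest located minimum, by 0.1 kcal/mol: the two values count as about the same.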